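Groups on and next to the reacting atoms first, straight from the drawing: `C=CC[N+:1](=[CH2:6])[O-:9].CO/[CH:8]=[CH:4]/C>>C=CC[N:1]1[CH2:6][C@@H:4](C)[C@H:8](OC)[O:9]1`. As drawn, from left to right, this step is a 1,3-dipolar cycloaddition of a nitrone to an alkene. The nitrone `C=CC[N+:1](=[CH2:6])[O-:9]` has the allyl group on N1, which carries the formal plus charge and a double bond to the methylene carbon C6; O9 is bonded to N1 and carries the formal minus charge. The alkene `C/[CH:4]=[CH:8]/OC` has a methoxy group on C8 and a methyl group on C4, with one hydrogen on each of these carbons, and the two groups stand trans across C4-C8. Two bonds form: C6-C4 ties the methylene end to the methyl-bearing carbon, and O9-C8 ties the nitrone oxygen to the methoxy-bearing carbon. C6-N1 drops to a single bond. C4-C8 drops to a single bond as well. The product `C=CC[N:1]1[CH2:6][C@@H:4](C)[C@H:8](OC)[O:9]1` has a five-membered ring of N1, C6, C4, C8 and O9, and both formal charges are gone. C8 now bears two oxygens, O9 and the methoxy oxygen, and C4 and C8 are both stereocentres. The calculated transition state is endo with respect to the methyl group, and at it the reacting atoms form a ring of five atoms. Endo and exo go by the alkene's methyl group here, and not by its ether group. Every structure stays as optimised in the gas phase; a solvent model changes the energy alone; barriers are told in electronic energy, at B3LYP-D3(BJ)/def2-SVP; a barrier is counted from the separated molecules. This step's barrier stands at 8.2 kcal/mol in the gas phase and at 9.9 kcal/mol in a conductor-like polarizable continuum model of toluene: a change of +1.7 kcal/mol. In the class as counted, 489 steps, a median shift of +1.6 kcal/mol is found, and a span of +0.9 kcal/mol to +2.4 kcal/mol for eight of ten; this step belongs to those counted and lies within that span. Turning to a further step of this class, the barrier in the conductor-like model of toluene is estimated as the one in the gas phase plus 1.6 kcal/mol, the margin being 0.8 kcal/mol, the span's greatest distance from the median; the margin takes up the spread of the shift: how near a continuum model comes to a real solvent is another matter. Taking this step as the case, 8.2 kcal/mol plus 1.6 kcal/mol is 9.8 kcal/mol; the calculation in the conductor-like model of toluene gives 9.9 kcal/mol, so that 0.1 kcal/mol lies between the two, inside the margin; with nothing added the gap would be 1.7 kcal/mol.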